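The forecaster could see the drawn structures, the two bonds that break, and the method to be used. It could see no energy, no distance and no bond order from the calculation.

What do the structures say? The reactant `N[C@@H:8]1[O:7][C:2](=O)[CH2:9]1` is a ring of four atoms: C8, O7, C2 and C9. C8 bears the amino group and is joined to the ring oxygen O7. C2 bears the carbonyl oxygen and is joined to the methylene carbon C9. In the step C8-C9 breaks and C2-O7 breaks. The ring falls into two pieces, `N[CH:8]=[O:7]` and `O=[C:2]=[CH2:9]`. C8-O7 rises to a double bond and C9-C2 rises to a double bond. The four reacting atoms are the ring itself.

How would the two cleavages share the work? The forecaster reasoned that positive charge growing on C8 would be steadied by the nitrogen lone pair and by O7. It reasoned that negative charge left on C9 would spread into the neighbouring carbonyl group at C2. The forecaster concluded that C8-C9 should be largely broken at the saddle point, while C2-O7 should be stretched only moderately.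

How high would the barrier be? The forecaster argued that the four-membered ring and the amide-like fragment being released should make the fragmentation cheaper than an unassisted four-centre one.

Where would the saddle point lie? The forecaster judged that one advanced coordinate and one retarded coordinate would average out to the middle of the path.

Now the geometry. The ring starts with a C8-C9 distance of 1.54 Å at the reactant end of the path and a C2-O7 distance of 1.36 Å. At the saddle point the calculation gives C8-C9 at 2.27 Å and C2-O7 at 1.56 Å at the transition state.

How far have the bonds changed? Here by bond order is meant the Wiberg bond order in the IAO basis, by charge the IAO charge, at B3LYP-D3(BJ)/def2-SVP. By that count C8-C9 has covered 65% of the way to its product bond order at the transition state, and C2-O7 has covered 38% of the way to its product bond order. For the pair, on average the two breaking bonds stand at 51% of their change in bond order.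

What does the climb cost? On the convention: what follows is electronic energy at M06-2X/def2-TZVP on geometries from B3LYP-D3(BJ)/def2-SVP in the gas phase wherever nothing else is named, with each barrier counted from the minimum at the reactant end of the path. The calculation gives a barrier of 42.2 kcal/mol in electronic energy above the minimum at the reactant end of the path at M06-2X/def2-TZVP//B3LYP-D3(BJ)/def2-SVP in the gas phase.

The verdicts come item by item. On the carbon-carbon distance: the blind forecast of 2.15 Å for C8-C9 at the transition state came out 0.12 Å too short, which counts as a hit. On the carbon-oxygen distance: the forecast of 1.75 Å for C2-O7 came out 0.19 Å too long. On the place of the saddle point: the blind forecast that the transition state would be central holds: the saddle point is central. On the energy: the blind forecast of 32.0 kcal/mol for the barrier in electronic energy above the minimum at the reactant end of the path at M06-2X/def2-TZVP//B3LYP-D3(BJ)/def2-SVP in the gas phase came out 10.2 kcal/mol too low.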